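Come to the board with me and read this reaction from left to right: `CCc1ccc(/[N:1]=[CH:6]/[C:7](C)=[N+:8]=[N-:2])cc1>>CCc1ccc(-[n:1]2[cH:6][c:7](C)[n:8][n:2]2)cc1`. The forecaster thought that the lone pair on N1 would attack the terminal nitrogen N2 and close the ring. As drawn, from left to right, this step is a ring closure of an alpha-diazoimine to a 1,2,3-triazole.

What can you read off the drawing yourself? On the left, N1 carries a benzene ring with an ethyl group at the opposite position, and N1 is double-bonded to C6. C6 holds one hydrogen and is joined to C7. C7 bears a methyl group and the diazo unit, in which N8 stands between C7 and N2. N8 carries the formal plus charge and N2 the formal minus charge. So N1, C6, C7, N8 and N2 make an open chain with N1 and N2 at its two ends. On the right, the triazole has five ring atoms. Exactly one bond forms, N1-N2, and nothing breaks.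

What would you expect from those structures? The forecaster reasoned that the aryl group would drain the lone pair of N1 only slightly, so N1 should stay a competent nucleophile. The forecaster reasoned that the methyl group would slightly enrich C7 and push electron density toward N8 and N2. N2 should stay electrophilic, and the methyl group should have only a small net effect on the barrier. The lone pair of N1 was thought to lie on the same side as C7. The forecaster assumed that a rotation about the C6-C7 bond would be needed to bring N1 and N2 within reach. The forecaster judged that this coiling would take up part of the barrier. The forecaster expected the closure to go at or a little above room temperature.

And where along the path should the saddle point lie? The forecaster reasoned that a stable triazole ring and a reactive diazo imine would put the saddle point early. The forecaster pictured N1 and N2 still far apart at that point.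

That brings us to the energies, and you need to know what they are. What follows is free energy (harmonic, 1 M) at ωB97M-V/def2-TZVP on geometries from B3LYP-D3(BJ)/def2-SVP in the gas phase wherever nothing else is named, with each barrier counted from the minimum at the reactant end of the path. What shape does the path take? The path has a single stage.

Does a surrounding medium change the climb? Going from the gas phase to the SMD (solvation model based on density) continuum model of acetonitrile at B3LYP-D3(BJ)/def2-SVP, in electronic energy, moves the barrier, counted from the minimum at the reactant end of the path, by 0.1 kcal/mol, which counts as about the same. In the other medium, going from the gas phase to the SMD (solvation model based on density) continuum model of toluene at B3LYP-D3(BJ)/def2-SVP, in electronic energy, moves the barrier, counted from the minimum at the reactant end of the path, by 0.3 kcal/mol, which counts as about the same.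

And how much does the choice of method matter? Keeping the structures of the saddle point and of the minima on both sides as B3LYP-D3(BJ)/def2-SVP gave them, the barrier in free energy (harmonic, 1 M) above the minimum at the reactant end of the path in the gas phase is 7.5 kcal/mol at B3LYP-D3(BJ)/def2-SVP, 7.9 kcal/mol at B3LYP/6-31G(d), 11.4 kcal/mol at M06-2X/6-311+G(d,p), 9.9 kcal/mol at ωB97X-D/6-311+G(d,p) and 9.7 kcal/mol at ωB97M-V/def2-TZVP. The blind forecast of 14.0 kcal/mol for the barrier in free energy (harmonic, 1 M) above the minimum at the reactant end of the path at ωB97M-V/def2-TZVP//B3LYP-D3(BJ)/def2-SVP in the gas phase lies 4.3 kcal/mol over the calculated value.

What about the two ends of the path? Over the whole step the calculation arrives at a reaction energy in free energy (harmonic, 1 M) between the minima at the two ends of the path at ωB97M-V/def2-TZVP//B3LYP-D3(BJ)/def2-SVP in the gas phase that comes to -23.1 kcal/mol.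

Now look at the new bond itself. Where must it end up? The finished ring has an N1-N2 distance of 1.35 Å at the product end of the path. And at the top of the climb? The optimised structure has an N1-N2 distance of 2.31 Å at the transition state. The forecast of 2.10 Å for N1-N2 is 0.21 Å shorter than the calculated value.

Now turn from distances to electrons: by bond order is meant the Wiberg bond order in the IAO basis, by charge the IAO charge, at B3LYP-D3(BJ)/def2-SVP. Take the two nitrogens that must meet. The calculation has -0.30 e on N1 at the reactant end of the path and -0.27 e on N1 at the transition state. For the other end of the new bond there are -0.08 e on N2 at the reactant end of the path and -0.04 e on N2 at the transition state.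

How far have the bonds come? The new bond shows an N1-N2 bond order of 0.29, and N1-N2 stands at 19% of its change in bond order. Along the chain you find an N1-C6 bond order of 1.64, a C6-C7 bond order of 1.22 and an N8-N2 bond order of 2.23. The blind forecast that the transition state would be early holds: the saddle point is early.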